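`C=C/[CH:1]=[N+:7](/C)[O-:4].O=[N+]([O-])[C:6]1=[CH:9]CCC1`

I begin with the ring of five reacting atoms at the saddle point, C1, N7, O4, C9 and C6, in this step: `C=C/[CH:1]=[N+:7](/C)[O-:4].O=[N+]([O-])[C:6]1=[CH:9]CCC1>>C=C[C@@H:1]1[N:7](C)[O:4][C@H:9]2CCC[C@@:6]12[N+](=O)[O-]`. I read the left side. C1 carries the vinyl group. N7 carries a methyl group, and O4 is bonded to N7. C6 carries the nitro group. C6 and C9 are the two alkene carbons of a ring of five carbons. Now the right side. Two bonds form: C1-C6 and O4-C9. C1-N7 drops to a single bond, and so does C6-C9. As drawn, from left to right, this step is a 1,3-dipolar cycloaddition of a nitrone to an alkene. The ring that holds the reacting double bond sits under the dipole's middle atom, and the group on that ring's reacting carbon points away from that atom.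

Now I turn to energies. I have one set of geometries. The saddle point and the minima on both sides were optimised at B3LYP-D3(BJ)/def2-SVP in gas phase. Every other level here is a single point on those same structures. How far does the barrier shift from level to level? Which way does each shift go? And what becomes of the reaction energy? I fix my convention now. Energies are given in electronic energy at B3LYP-D3(BJ)/def2-SVP in the gas phase and a barrier is counted from the separated molecules, unless something else is named.

I start by changing the basis set alone. With B3LYP-D3(BJ)/def2-SVP as the reference, B3LYP-D3(BJ)/def2-TZVP//B3LYP-D3(BJ)/def2-SVP gives a barrier, counted from the separated molecules, that is 6.7 kcal/mol higher, in electronic energy in the gas phase. Now I take another functional with another basis set. With B3LYP-D3(BJ)/def2-SVP as the reference, M06-2X/6-311+G(d,p)//B3LYP-D3(BJ)/def2-SVP gives a barrier, counted from the separated molecules, that is 2.7 kcal/mol higher, in electronic energy in the gas phase. A third functional comes next, on the basis set of my first change. With B3LYP-D3(BJ)/def2-SVP as the reference, PBE0-D3(BJ)/def2-TZVP//B3LYP-D3(BJ)/def2-SVP gives a barrier, counted from the separated molecules, that is 4.9 kcal/mol higher, in electronic energy in the gas phase. Then I take a fourth functional, on the basis set of the geometry. With B3LYP-D3(BJ)/def2-SVP as the reference, ωB97X-D/def2-SVP//B3LYP-D3(BJ)/def2-SVP gives a barrier, counted from the separated molecules, that is 1.7 kcal/mol higher, in electronic energy in the gas phase. I keep that functional and return to the basis set of my first change. With B3LYP-D3(BJ)/def2-SVP as the reference, ωB97X-D/def2-TZVP//B3LYP-D3(BJ)/def2-SVP gives a barrier, counted from the separated molecules, that is 8.2 kcal/mol higher, in electronic energy in the gas phase.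

That settles the shifts, so I write down the barriers themselves, in the same order. Level after level on the same structures (the saddle point and the minima on both sides, from B3LYP-D3(BJ)/def2-SVP), the barrier in electronic energy above the separated molecules in the gas phase reads 6.6 kcal/mol at B3LYP-D3(BJ)/def2-SVP, 13.3 kcal/mol at B3LYP-D3(BJ)/def2-TZVP, 9.3 kcal/mol at M06-2X/6-311+G(d,p), 11.5 kcal/mol at PBE0-D3(BJ)/def2-TZVP, 8.3 kcal/mol at ωB97X-D/def2-SVP and 14.8 kcal/mol at ωB97X-D/def2-TZVP.

Now the two ends of the step, with the levels in the same order. For the geometry's own level, the calculation gives a reaction energy that comes to -25.3 kcal/mol between the separate, relaxed molecules of the two sides, in electronic energy at B3LYP-D3(BJ)/def2-SVP in the gas phase. Next I write down a reaction energy that comes to -16.5 kcal/mol between the separate, relaxed molecules of the two sides, in electronic energy at B3LYP-D3(BJ)/def2-TZVP//B3LYP-D3(BJ)/def2-SVP in the gas phase. Then comes a reaction energy that comes to -32.2 kcal/mol between the separate, relaxed molecules of the two sides, in electronic energy at M06-2X/6-311+G(d,p)//B3LYP-D3(BJ)/def2-SVP in the gas phase. I continue with a reaction energy that comes to -25.2 kcal/mol between the separate, relaxed molecules of the two sides, in electronic energy at PBE0-D3(BJ)/def2-TZVP//B3LYP-D3(BJ)/def2-SVP in the gas phase. After that I have a reaction energy that comes to -33.4 kcal/mol between the separate, relaxed molecules of the two sides, in electronic energy at ωB97X-D/def2-SVP//B3LYP-D3(BJ)/def2-SVP in the gas phase. Last comes a reaction energy that comes to -25.5 kcal/mol between the separate, relaxed molecules of the two sides, in electronic energy at ωB97X-D/def2-TZVP//B3LYP-D3(BJ)/def2-SVP in the gas phase.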